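`CO[C:9]1=[C:2](C)[C@H:8]2[CH:6]=[C:5](C(F)(F)F)[C@@H:1]1[C:11](=O)[O:4]2>>O=[C:11]=[O:4].CO[c:9]1[cH:1][c:5](C(F)(F)F)[cH:6][cH:8][c:2]1C`

`CO[C:5]1=[CH:6][C@H:8]2[O:4][C:11](=O)[C@@H:1]1[C:9](OC)=[C:2]2C>>CO[c:5]1[cH:6][cH:8][c:2](C)[c:9](OC)[cH:1]1.O=[C:11]=[O:4]`

Each of the two reactions drawn here, read from left to right, is a retro-Diels-Alder loss of carbon dioxide from the bicyclic adduct of a 2-pyrone and an alkyne.

The single change between the two structures is the group on C5: a trifluoromethyl group in the trifluoromethyl member, a methoxy group in the methoxy member. All other atoms carry the same labels and substituents in both. Each reactant is a bicyclic molecule with C1 and C8 as its bridgeheads. Three bridges join these two atoms: C9 and C2, drawn with a double bond between them; C5 and C6, also drawn with a double bond between them; and the lactone unit of C11 and O4, in which C11 is the carbonyl carbon. C9 bears a methoxy group and C2 a methyl group, while C1, C6 and C8 each bear one hydrogen. In both reactions two bonds break, C1-C11 and C8-O4, and no bond forms between atoms that stand apart in the reactant. C5 belongs to neither breaking bond. It is bonded directly to C1 and lies two bonds from C8, and the changed group therefore sits next to an atom of a breaking bond. The lactone bridge departs as carbon dioxide, built from C11, O4 and the carbonyl oxygen. The six carbons C1, C9, C2, C8, C6 and C5 remain as a benzene ring, which keeps the methoxy group on C9, the methyl group on C2 and each member's own group on C5.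

A barrier means, for both members, the height above the reactant at its lowest located minimum; a gap is called only where it is larger than 1.0 kcal/mol; all barriers here come from one level, B3LYP-D3(BJ)/def2-SVP, in the gas phase; the geometries come from B3LYP-D3(BJ)/def2-SVP for both kinds of energy, the harmonic frequencies from the same level; a free energy here means 298.15 K and an ideal gas at 1 atm for every molecule. In electronic energy the calculation gives 12.2 kcal/mol for the trifluoromethyl member and 9.8 kcal/mol for the methoxy member; between the two lies a gap of 2.4 kcal/mol, the methoxy member being the lower. For the trifluoromethyl member the barrier in free energy is 9.8 kcal/mol, for the methoxy member it is 8.3 kcal/mol; the methoxy member's is the lower by 1.5 kcal/mol. The trifluoromethyl member's barrier moves by -2.4 kcal/mol from electronic energy to free energy, the methoxy member's by -1.5 kcal/mol; the gap between the two, counted as the methoxy member's barrier less the trifluoromethyl member's, changes from -2.4 kcal/mol to -1.5 kcal/mol, by 0.9 kcal/mol. Taking the counted pairs of the class together, 329 pairs of 247 reactions, a single barrier moves by a median of 1.9 kcal/mol, the gap of a pair by a median of 0.2 kcal/mol, signs left aside; eight of ten gaps stay within 0.4 kcal/mol; 129 of the pairs have a gap that is called in electronic energy: in free energy the order is kept in 103 of these, turned round in none and too close to call in 26; the class's count takes in this pair too. Should a further pair of this class come up, the gap in electronic energy carries over to free energy as it is, within 0.4 kcal/mol in eight cases of ten; the barriers themselves move at least twice as far: 1.9 kcal/mol in the median against 0.2 kcal/mol; these numbers are on the change of the kind of energy alone, not on how true the harmonic treatment is. For this pair the gap's move is 0.9 kcal/mol: beyond the 0.4 kcal/mol that covers eight cases of ten; the order of the two holds, with the methoxy member the lower in electronic energy as in free energy.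

How often such an estimate holds was counted on some computed cases of the class; for further cases it may hold less often.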